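`CO[c:7]1[cH:2][cH:6]o[cH:1]1.COC(=O)[CH:4]=[O:8]`

Six atoms carry all the change in this step: C1, C7, C2 and C6 of the furan `COc1ccoc1`, and C4 and O8 of the aldehyde group in `COC(=O)C=O`. At the saddle point these reacting atoms form a ring of six, in the exo arrangement, with the ester carbonyl s-trans to the reacting C4-O8 double bond. The whole step, with labels, is `CO[c:7]1[cH:2][cH:6]o[cH:1]1.COC(=O)[CH:4]=[O:8]>>COC(=O)[C@@H:4]1[C@@H:1]2O[C@@H:6]([CH:2]=[C:7]2OC)[O:8]1`.

What can be read from the drawn structures alone? C1-C4 forms and C6-O8 forms, two new bonds that tie the aldehyde carbon and oxygen to the two carbons flanking the furan oxygen. C7-C2 rises to a double bond. C1-C7 drops to a single bond, C2-C6 drops to a single bond, and C4-O8 drops to a single bond. The methoxy group stays on C7 and the ester group stays on C4. The product is the bicycle `COC(=O)[C@H]1O[C@@H]2C=C(OC)[C@H]1O2`.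

How high is the saddle point above the two molecules? A height means nothing until its convention is fixed. Here barriers are counted from the separated molecules; unless something else is named they are given in electronic energy, in the gas phase, at B3LYP-D3(BJ)/def2-SVP. The saddle point and the minima on both sides were optimised at B3LYP-D3(BJ)/def2-SVP; every other level named below is a single point on those structures.

A sceptic then asks: how far does the number depend on the level at which it is quoted? What does a change of basis set alone do? What does a change of functional alone do? And what happens when both are changed?

Take the basis set to begin with, keeping the same functional: going from B3LYP-D3(BJ)/def2-SVP to B3LYP-D3(BJ)/6-31G(d)//B3LYP-D3(BJ)/def2-SVP, in electronic energy in the gas phase, lowers the barrier, counted from the separated molecules, by 1.7 kcal/mol. Next keep the basis set and change the functional: going from B3LYP-D3(BJ)/def2-SVP to PBE0-D3(BJ)/def2-SVP//B3LYP-D3(BJ)/def2-SVP, in electronic energy in the gas phase, lowers the barrier, counted from the separated molecules, by 4.6 kcal/mol. Then change both: going from B3LYP-D3(BJ)/def2-SVP to ωB97X-D/6-311+G(d,p)//B3LYP-D3(BJ)/def2-SVP, in electronic energy in the gas phase, raises the barrier, counted from the separated molecules, by 1.8 kcal/mol.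

With the shifts known, what are the heights themselves? In the same order of levels, with the saddle point and the minima on both sides kept as optimised at B3LYP-D3(BJ)/def2-SVP, the barrier in electronic energy above the separated molecules in the gas phase comes to 12.5 kcal/mol at B3LYP-D3(BJ)/def2-SVP, 10.8 kcal/mol at B3LYP-D3(BJ)/6-31G(d), 7.9 kcal/mol at PBE0-D3(BJ)/def2-SVP and 14.3 kcal/mol at ωB97X-D/6-311+G(d,p).

One question remains: what does the step give back once the bicycle is made? At the geometry's own level the calculation finds a -4.2 kcal/mol reaction energy in electronic energy between the separate, relaxed molecules of the two sides at B3LYP-D3(BJ)/def2-SVP in the gas phase. With the other basis set it yields a -6.3 kcal/mol reaction energy in electronic energy between the separate, relaxed molecules of the two sides at B3LYP-D3(BJ)/6-31G(d)//B3LYP-D3(BJ)/def2-SVP in the gas phase. With the other functional there is a -12.8 kcal/mol reaction energy in electronic energy between the separate, relaxed molecules of the two sides at PBE0-D3(BJ)/def2-SVP//B3LYP-D3(BJ)/def2-SVP in the gas phase. With both changed, the result is a -6.5 kcal/mol reaction energy in electronic energy between the separate, relaxed molecules of the two sides at ωB97X-D/6-311+G(d,p)//B3LYP-D3(BJ)/def2-SVP in the gas phase.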